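Student: Looking at `c1c(NC([C:5]#[CH:8])=O)ccc2NC(=O)/C(c12)=C\c1cnc[nH]1.[N:4](=[N+:2]=[N-:6])C1CCCCC1>>c1cc(cc2/C(=C/c3cnc[nH]3)C(=O)Nc12)NC([c:5]1[n:4](C2CCCCC2)[n:2][n:6][cH:8]1)=O`, what actually changes at the alkyne, and how high is the barrier?

Tutor: At the transition state, which of the new carbon-nitrogen bonds is shorter, C8-N6 or C5-N4? We can reach that question patiently by reading the structures. In kind, the step is a cycloaddition of an azide to a terminal alkyne that gives the 1,5-triazole.

Take the substrate. C5 and C8 are the alkyne carbons: C8 carries a hydrogen, and C5 carries the amide carbonyl. The rings beyond the amide nitrogen are drawn the same on both sides of the arrow, and so is the cyclohexyl ring. Now take the cyclohexyl azide. N4 bears the cyclohexyl ring, N2 is the central nitrogen and N6 is the outer one.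

Compare the two sides of the drawing. Each new bond pairs one alkyne carbon with one outer nitrogen of the azide: C8 with N6, and C5 with N4. The new ring of the product holds five atoms, three of them nitrogen. In that ring, the amide carbonyl on C5 and the cyclohexyl ring on N4 sit on neighbouring atoms, and C8 keeps its hydrogen. In the product, C8 is bonded to C5, and N2 is bonded to N6.

That leaves plain questions. How close are the pairing atoms at the saddle point? What bond order has each new bond reached there? What bond order remains in C8-C5 and N2-N6? One word on terms: the charges and the Wiberg bond orders are from GFN2-xTB. The source of both energies and geometries is a neural network potential, OrbMol v2. The potential stands in for ωB97M-V/def2-TZVPD. A small network trained on like steps at the potential's target DFT level corrected both geometries and energies.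

Here is the answer to the opening question: C5-N4 at the transition state, 2.18 Å, is longer than C8-N6, 2.04 Å. Set beside these, the calculation gives C8-N6 at 1.35 Å at the end of the path and C5-N4 measuring 1.35 Å at the path's product end.

Now the bond orders. For the new bonds the computed structure has C8-N6 with a bond order of 0.34 at the saddle and C5-N4 with a bond order of 0.25. The bonds present in the reactants appear as C8-C5 with a bond order of 2.50 and N2-N6 with a bond order of 2.04.

Next, your question about the cost. For the energies, the measure is gas-phase electronic energy, from the partners' complex. For this step the calculation yields a barrier that comes to 25.1 kcal/mol. One conformer and arrangement of the partners was followed, and a lower one may exist.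

And where does the step finish? The computed answer is an energy of reaction of -64.7 kcal/mol between the path's two minima.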